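Which groups sit on the reacting atoms? The step is drawn as `C[C:8](C)(/[CH:1]=[CH:2]/C=O)[O:7][C:6](C(F)(F)F)=[NH:5]>>C[C:8](C)=[CH:1][C@@H:2](C=O)[NH:5][C:6](C(F)(F)F)=[O:7]`. C8 bears two methyl groups and is bonded to O7. C2, at the other end of the C1-C2 double bond, bears the aldehyde group. C6 stands between O7 and N5 and bears the trifluoromethyl group. Reading from left to right, N5-C2 forms and O7-C8 breaks, C8-C1 rises to a double bond, C1-C2 drops to a single bond, C6-O7 rises to a double bond and N5-C6 drops to a single bond. As drawn, from left to right, this step is a [3,3]-sigmatropic rearrangement of an allylic imidate to an amide (the Overman type). The saddle point in question is a chair, with the reacting atoms in a ring of six atoms.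

What should the barrier look like from these structures alone? The forecaster reasoned that the tertiary carbon C8 would leave O7-C8 weak and polarised. It reasoned that positive charge would build up on the allylic fragment and lower the barrier. Against this, the aldehyde group should destabilise positive charge at C2 and raise the barrier somewhat.

And the overall energy change? The forecaster expected a downhill reaction. It reasoned that the trifluoromethyl group would make the amide carbonyl strongly favoured. Trading the carbon-nitrogen double bond for a carbon-oxygen double bond should stabilise the product, and the step from a disubstituted to a trisubstituted alkene should do the same. The lost conjugation between aldehyde and alkene should cost something in return.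

Any figure needs its terms stated first: here the level is ωB97M-V/def2-TZVP//B3LYP-D3(BJ)/def2-SVP in the gas phase, energies are told in electronic energy and a barrier is measured from the reactant at its lowest located minimum, save where something else is named. The saddle point then carries a 34.2 kcal/mol barrier above the reactant at its lowest located minimum, in electronic energy at ωB97M-V/def2-TZVP//B3LYP-D3(BJ)/def2-SVP in the gas phase. The blind forecast of 27.0 kcal/mol for the barrier in electronic energy above the reactant at its lowest located minimum at ωB97M-V/def2-TZVP//B3LYP-D3(BJ)/def2-SVP in the gas phase proved 7.2 kcal/mol too low.

What if the count starts at the end of the path itself? The same saddle point has a 34.1 kcal/mol barrier above the minimum at the reactant end of the path, in electronic energy at ωB97M-V/def2-TZVP//B3LYP-D3(BJ)/def2-SVP in the gas phase.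

How much hangs on the level of theory? On the geometries optimised at B3LYP-D3(BJ)/def2-SVP, the saddle point's and those of the minima on both sides, the barrier in electronic energy above the reactant at its lowest located minimum in the gas phase comes to 28.0 kcal/mol at B3LYP-D3(BJ)/def2-SVP, 36.6 kcal/mol at M06-2X/def2-TZVP, 31.1 kcal/mol at PBE0-D3(BJ)/def2-TZVP, 32.9 kcal/mol at ωB97X-D/6-311+G(d,p) and 34.2 kcal/mol at ωB97M-V/def2-TZVP. And what gap separates each level from the one that supplied the geometries? With B3LYP-D3(BJ)/def2-SVP as the reference, M06-2X/def2-TZVP//B3LYP-D3(BJ)/def2-SVP gives a barrier, counted from the reactant at its lowest located minimum, that is 8.6 kcal/mol higher, in electronic energy in the gas phase. Next, with B3LYP-D3(BJ)/def2-SVP as the reference, PBE0-D3(BJ)/def2-TZVP//B3LYP-D3(BJ)/def2-SVP gives a barrier, counted from the reactant at its lowest located minimum, that is 3.1 kcal/mol higher, in electronic energy in the gas phase. Likewise, with B3LYP-D3(BJ)/def2-SVP as the reference, ωB97X-D/6-311+G(d,p)//B3LYP-D3(BJ)/def2-SVP gives a barrier, counted from the reactant at its lowest located minimum, that is 4.9 kcal/mol higher, in electronic energy in the gas phase.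

Where does the step lead? The same path has a reaction energy that comes to -12.8 kcal/mol between the minima at the two ends of the path, in electronic energy at B3LYP-D3(BJ)/def2-SVP in the gas phase. The path shows a reaction energy that comes to -11.0 kcal/mol between the minima at the two ends of the path, in electronic energy at ωB97M-V/def2-TZVP//B3LYP-D3(BJ)/def2-SVP in the gas phase. The calculation finds a reaction energy that comes to -16.2 kcal/mol between the reactant and the product, each at its lowest located minimum, in electronic energy at ωB97M-V/def2-TZVP//B3LYP-D3(BJ)/def2-SVP in the gas phase. The blind forecast of -16.0 kcal/mol for the reaction energy in electronic energy between the reactant and the product, each at its lowest located minimum at ωB97M-V/def2-TZVP//B3LYP-D3(BJ)/def2-SVP in the gas phase proved 0.2 kcal/mol too high, which counts as a hit.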